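Notes to self on this step. Start with the groups as drawn. In the diene `[CH2:2]=[CH:5]/[CH:1]=[CH:9]/c1ccco1`, C9 carries the furyl ring and C2 is a bare methylene end. In the aldehyde `[O:4]=[CH:8]Cc1ncco1`, C8 is the carbonyl carbon and O4 its oxygen, and C8 also carries a methylene that links it to the oxazole ring. The whole step as drawn: `c1coc(/[CH:9]=[CH:1]/[CH:5]=[CH2:2])c1.c1coc(C[CH:8]=[O:4])n1>>c1coc([C@@H:9]2[CH:1]=[CH:5][CH2:2][O:4][C@H:8]2Cc2ncco2)c1`.

The step drawn here, read from left to right, is a hetero-Diels-Alder reaction of a diene with a heterodienophile.

Reading the drawing, two bonds form, C9-C8 and C2-O4. C1-C5 rises to a double bond, while C9-C1, C5-C2 and C8-O4 each drop to a single bond. The furyl ring stays on C9 and the oxazolylmethyl group on C8. This path is the exo one.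

How high should this be? The forecaster reasoned that the carbonyl group was a dienophile with no extra activation. The forecaster reasoned that the furyl ring would give the diene some help at C9. The forecaster expected a barrier set by an unactivated aldehyde and eased somewhat by the furyl ring. For the energy of the whole step, the forecaster reasoned that three pi bonds would be traded for two sigma bonds and a new pi bond between C1 and C5. It thought the conjugation between furyl ring and diene would be lost. It expected a carbonyl addition to release less energy than an all-carbon cycloaddition.

Convention for these notes: what follows is electronic energy at ωB97M-V/def2-TZVP on geometries from B3LYP-D3(BJ)/def2-SVP in the gas phase, with each barrier counted from the separated molecules, wherever nothing else is named. The calculation places the saddle point at a 23.1 kcal/mol barrier in electronic energy above the separated molecules at ωB97M-V/def2-TZVP//B3LYP-D3(BJ)/def2-SVP in the gas phase. On the barrier: the blind forecast of 26.0 kcal/mol for the barrier in electronic energy above the separated molecules at ωB97M-V/def2-TZVP//B3LYP-D3(BJ)/def2-SVP in the gas phase turned out 2.9 kcal/mol too high.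

Now the kinds of energy for that same saddle point. The first entry is a 25.6 kcal/mol barrier in electronic energy with zero-point energy above the separated molecules at ωB97M-V/def2-TZVP//B3LYP-D3(BJ)/def2-SVP in the gas phase. Next comes a 24.6 kcal/mol barrier in enthalpy above the separated molecules at ωB97M-V/def2-TZVP//B3LYP-D3(BJ)/def2-SVP in the gas phase. The free energy of activation is the free-energy difference between the saddle point and the starting molecules at a chosen temperature and standard state, the quantity that enters a rate. The first entry of this kind is a 39.4 kcal/mol barrier in free energy (harmonic, 1 atm) above the separated molecules at ωB97M-V/def2-TZVP//B3LYP-D3(BJ)/def2-SVP in the gas phase. The Grimme treatment and the other standard state bring a 38.5 kcal/mol barrier in free energy (low modes after Grimme, 1 M) above the separated molecules at ωB97M-V/def2-TZVP//B3LYP-D3(BJ)/def2-SVP in the gas phase.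

Now the method. On the geometries optimised at B3LYP-D3(BJ)/def2-SVP, the saddle point's and those of the minima on both sides, the barrier in electronic energy above the separated molecules in the gas phase comes to 17.5 kcal/mol at B3LYP-D3(BJ)/def2-SVP, 22.7 kcal/mol at B3LYP-D3(BJ)/def2-TZVP, 21.7 kcal/mol at M06-2X/6-311+G(d,p), 19.0 kcal/mol at M06-2X/6-31G(d) and 23.1 kcal/mol at ωB97M-V/def2-TZVP.

Solvent comes in last. Going from the gas phase to the SMD (solvation model based on density) continuum model of acetonitrile at B3LYP-D3(BJ)/def2-SVP, in electronic energy, raises the barrier, counted from the separated molecules, by 4.4 kcal/mol. For the second solvent, going from the gas phase to the SMD (solvation model based on density) continuum model of toluene at B3LYP-D3(BJ)/def2-SVP, in electronic energy, raises the barrier, counted from the separated molecules, by 2.3 kcal/mol.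

Where does the step lead? The path has a reaction energy that comes to -21.7 kcal/mol in electronic energy between the minima at the two ends of the path at ωB97M-V/def2-TZVP//B3LYP-D3(BJ)/def2-SVP in the gas phase. The step shows a reaction energy that comes to -25.7 kcal/mol in electronic energy between the separate, relaxed molecules of the two sides at ωB97M-V/def2-TZVP//B3LYP-D3(BJ)/def2-SVP in the gas phase. The blind forecast of -17.0 kcal/mol for the reaction energy in electronic energy between the separate, relaxed molecules of the two sides at ωB97M-V/def2-TZVP//B3LYP-D3(BJ)/def2-SVP in the gas phase turned out 8.7 kcal/mol too high.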